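`C=CC[N:4]=[N+:5]=[N-:6].C/[CH:7]=[CH:1]\[N+](=O)[O-]`

Does the group on N4 of an azide move the barrier of its ring closure with a nitroalkene, and which other quantity changes from member to member along with that barrier?

All four members run one reaction. In the allyl member it is `C=CC[N:4]=[N+:5]=[N-:6].C/[CH:7]=[CH:1]\[N+](=O)[O-]>>C=CC[N:4]1[N:5]=[N:6][C@@H:1]([N+](=O)[O-])[C@H:7]1C`. The azide chain N4, N5, N6 meets the carbon pair C7 and C1 of `C/[CH:7]=[CH:1]\[N+](=O)[O-]`, the partner that stays the same throughout. Two bonds form: N4-C7 and N6-C1. C7 carries the methyl group and C1 carries the nitro group, so the terminal nitrogen N6 ends up on the nitro-bearing carbon, and N4, with its group, ends up on the methyl-bearing carbon. No bond is drawn as breaking. Drawn double in the alkene, C7-C1 drops to a single bond in the product, as does N4-N5, drawn double in the azide. The product ring as drawn holds five atoms: N4, N5, N6, C1 and C7.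

What differs from member to member? Only the group on N4, which stands one bond away from a reacting atom and outside the ring that closes. The four azides are `C=CC[N:4]=[N+:5]=[N-:6]`, `CC(C)[N:4]=[N+:5]=[N-:6]`, `COC[N:4]=[N+:5]=[N-:6]` and `CC[N:4]=[N+:5]=[N-:6]`: allyl, isopropyl, methoxymethyl and ethyl, in that order. Each group is tied to N4 through a carbon atom. Three members share a methylene carbon on N4: allyl, methoxymethyl and ethyl. Beyond that carbon they part ways, with a carbon-carbon double bond in the allyl member, an oxygen bearing a methyl group in the methoxymethyl member, and a plain methyl group in the ethyl member. The isopropyl member stands apart, its carbon on N4 bearing two methyl groups and one hydrogen. Only the methoxymethyl member puts an atom other than carbon or hydrogen into the group.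

How high is the climb from the starting molecules to the saddle point in each member? The setting, unless another is named: electronic energy, ωB97M-V/def2-TZVP//B3LYP-D3(BJ)/def2-SVP, the gas phase; a barrier is measured from the separated molecules. In rising order of the barrier in electronic energy above the separated molecules at ωB97M-V/def2-TZVP//B3LYP-D3(BJ)/def2-SVP in the gas phase: the allyl member, 16.3 kcal/mol, and the ethyl member, 16.5 kcal/mol, and the isopropyl member, 16.6 kcal/mol, and the methoxymethyl member, 16.8 kcal/mol, about the same. Over the four, the calculation finds a range of 0.5 kcal/mol between the lowest and the highest value of the barrier in electronic energy above the separated molecules at ωB97M-V/def2-TZVP//B3LYP-D3(BJ)/def2-SVP in the gas phase in the series.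

With the barriers in place, the next question concerns one other quantity. What does each member give for the complete reaction, from the starting molecules to the closed ring? The allyl member comes out with a reaction energy of -30.7 kcal/mol in electronic energy between the separate, relaxed molecules of the two sides at ωB97M-V/def2-TZVP//B3LYP-D3(BJ)/def2-SVP in the gas phase for the allyl member. For the isopropyl azide the computed figure is a reaction energy of -30.0 kcal/mol in electronic energy between the separate, relaxed molecules of the two sides at ωB97M-V/def2-TZVP//B3LYP-D3(BJ)/def2-SVP in the gas phase for the isopropyl member. The methoxymethyl azide stands at a reaction energy of -31.6 kcal/mol in electronic energy between the separate, relaxed molecules of the two sides at ωB97M-V/def2-TZVP//B3LYP-D3(BJ)/def2-SVP in the gas phase for the methoxymethyl member. Beside these comes a reaction energy of -30.8 kcal/mol in electronic energy between the separate, relaxed molecules of the two sides at ωB97M-V/def2-TZVP//B3LYP-D3(BJ)/def2-SVP in the gas phase for the ethyl member.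

By bond order is meant the Wiberg bond order in the IAO basis, at B3LYP-D3(BJ)/def2-SVP. With that in hand, how far have the two forming bonds come at the saddle point in each member? The transition state is early in all four members. On average the two forming bonds stand at 36% of their change in bond order at the transition state of the allyl member, and on average the two forming bonds stand at 37% of their change in bond order at the transition state of the isopropyl member. For the remaining pair, on average the two forming bonds stand at 34% of their change in bond order at the transition state of the methoxymethyl member, and on average the two forming bonds stand at 36% of their change in bond order at the transition state of the ethyl member.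

How evenly do the two forming bonds change in each member? The calculation reports a synchronicity of 0.88 at the transition state of the allyl member and a synchronicity of 0.88 at the transition state of the isopropyl member. Alongside these stand a synchronicity of 0.88 at the transition state of the methoxymethyl member and a synchronicity of 0.88 at the transition state of the ethyl member.

How long are the two forming bonds at the saddle point, member by member? N6-C1 at the transition state of the allyl member, 2.20 Å, is longer than N4-C7, 2.05 Å, and N6-C1 at the transition state of the isopropyl member, 2.18 Å, is longer than N4-C7, 2.05 Å. For the remaining pair, N6-C1 at the transition state of the methoxymethyl member, 2.21 Å, is longer than N4-C7, 2.08 Å, and N4-C7 at the transition state of the ethyl member, 2.06 Å, is shorter than N6-C1, 2.19 Å.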